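The groups at the reacting atoms can be read directly from the drawn reaction, `C[C@@H:3]1[CH:8]=[C:7](c2ccccn2)[CH2:9][C:5]1=[O:1]>>C/[CH:3]=[CH:8]/[C:7](c1ccccn1)=[CH2:9].[C-:5]#[O+:1]`: a methyl group sits on C3, a pyridyl group sits on C7, and C8 and C9 carry only hydrogen. The pyridyl group is joined to C7 through the ring carbon next to its nitrogen, and none of its atoms bears a label. The step drawn here, read from left to right, is a cheletropic loss of carbon monoxide from a cyclic ketone to a diene.

The reactant is a five-membered carbocycle, closed by C3, C8, C7, C9 and C5 in that order. C5 is the ketone carbon, doubly bonded to O1, and its two ring neighbours differ as drawn. On one side stands C3, a stereocentre with one hydrogen and the methyl group; on the other stands C9, a methylene group. C8 and C7 are joined by the ring's double bond. The pyridyl group therefore sits on an alkene carbon that is bonded to C9 and C8, and it is not on a neighbour of C5. The methyl group, by contrast, sits on a direct neighbour of C5.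

Two bonds break in this step, C3-C5 and C9-C5, and these are the two bonds that hold C5 in the ring. C5 departs with O1 as carbon monoxide, which is drawn with a triple bond, a negative formal charge on C5 and a positive formal charge on O1. The bond C5-O1 is thus drawn double in the reactant and triple in the small product. In the four-carbon chain that stays behind, C3-C8 rises to a double bond, C7-C9 rises to a double bond, and C8-C7 drops to a single bond. The product diene has the methyl group on its terminal carbon C3, a methylene end at C9, and the pyridyl group on the inner carbon C7. C3 is no longer a stereocentre, and the double bond between C3 and C8 is drawn trans. No bond of the pyridine ring or of the methyl group stands among those that change.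

How far have C3-C5 and C9-C5 come at the saddle point, and where does this step stand among its like?

A bond's progress is the share made of its change in Wiberg bond order from end to end of the path; the energies, electronic, in the gas phase, at B3LYP-D3(BJ)/def2-SVP, count from the minimum at the reactant end of the path. 52.0 kcal/mol up to the saddle point, +30.2 kcal/mol from end to end of the path. The saddle point in numbers: C3-C5 2.21 Å (bond order 0.34) and C9-C5 2.04 Å (bond order 0.46). The 333 steps of its class, computed alike, have a median of 58% for how far the two breaking bonds have come at the saddle point, and eight of ten lie between 56% and 60%; here it is 59% on the mean: this step lies at the upper edge of that span, within a point of its end. Halved at the median of their reaction energies, +28.4 kcal/mol, these steps show a median of 57% at the saddle points of the less uphill half and of 58% in the other half: within a point of each other: in this class the two halves do not part; this step is of the more uphill half. Its class beside two others computed alike, in the order of their median reaction energies; each gives that median and the median of how far the bonds have come at the saddle points: a 1,3-dipolar cycloaddition of an azomethine imine to an alkene, 120 steps: -37.5 kcal/mol, 31%; a cycloreversion of a primary ozonide to a carbonyl oxide and a carbonyl compound, 32 steps: -10.1 kcal/mol, 54%; this step's class, 333 steps: +28.4 kcal/mol, 58%. In this step's class the bonds have come within 2 points of the class's median in eight of ten or more of the steps: so much to allow for on a next step of the class.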